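Student: How close can someone come to the barrier and the transition state of this step from the structures alone?

Tutor: Let us begin with what the forecaster had to work with. It saw the two structures, the bonds that change and the level, and it saw no number of the calculation. You can stand in the same place, so here is the step as drawn: `C1CC1[N+:4](=[CH2:5])[O-:8].FC[C:6]#[CH:3]>>FC[C:6]1=[CH:3][O:8][N:4](C2CC2)[CH2:5]1`. The step drawn here, read from left to right, is a 1,3-dipolar cycloaddition of a nitrone to an alkyne. Partner A is `[CH2:5]=[N+:4]([O-:8])C1CC1`, which bears N4, C5 and O8, and partner B is `[CH:3]#[C:6]CF`, which bears C3 and C6.

Read the drawing slowly, atom by atom. In partner A, N4 carries the cyclopropyl group and a positive formal charge, C5 is a methylene end joined to N4 by a double bond, and O8 carries the negative formal charge. In partner B, C6 bears the fluoromethyl group, C3 carries one hydrogen, and a triple bond joins the two carbons. Two bonds form, C5-C6 and O8-C3. C5-N4 drops to a single bond, and the triple bond becomes a double bond. The product is a five-membered ring of N4, C5, C6, C3 and O8, with the cyclopropyl group still on N4 and the fluoromethyl group on C6.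

Now follow the forecaster through its reasoning, one question at a time. The forecaster reasoned that O8 was the more nucleophilic end of partner A. It thought C3 would be the accessible carbon, with only hydrogen on it. C5 would have to approach the carbon bearing the fluoromethyl group. The forecaster concluded that C5-C6 would form more slowly than O8-C3, and that C5-C6 would be noticeably longer at the transition state. The forecaster guessed a length for each of the two.

Next comes the height of the climb. The linear alkyne would have to bend on the way up. The fluoromethyl group should make partner B a modestly better partner, but placing it beside C5 should cost some of that gain. The cyclopropyl group should hardly perturb the barrier. The forecaster guessed a barrier counted from the complex of the two partners.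

There remains the look of the transition state. The forecaster expected it to be early. It reasoned that the ring closure would be strongly exothermic, since a triple bond would become a double bond and two new bonds would form. The alkyne would be only partly bent at that point, and both new bonds would still be long.

Now open the calculation and take the same questions in turn, starting with the carbon-carbon bond. The optimised structure has C5-C6 measuring 2.19 Å at the transition state. The forecast of 2.30 Å for C5-C6 was 0.11 Å too long, which counts as a hit. The closed ring has C5-C6 measuring 1.51 Å at the product end of the path.

The carbon-oxygen bond is the other distance to check. The same optimised structure has O8-C3 measuring 2.06 Å at the transition state. On this distance, the forecast of 2.12 Å for O8-C3 was 0.06 Å too long, which counts as a hit. The closed ring has O8-C3 measuring 1.35 Å at the product end of the path.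

Lengths alone leave open how far the bonding has come, so we need a second measure. Bond orders are Wiberg bond orders in the IAO basis and charges are IAO charges, at B3LYP-D3(BJ)/def2-SVP. The two new bonds stand at a bond order of 0.33 for C5-C6 at the transition state and a bond order of 0.35 for O8-C3. Among the bonds already present, the calculation has a bond order of 1.40 for C5-N4, a bond order of 2.46 for C6-C3 and a bond order of 1.22 for N4-O8. C5-C6 has covered 33% of the way to its product bond order, and O8-C3 has covered 31% of the way to its product bond order. At the transition state, C5-C6 and O8-C3 are about equally far along. The two forming bonds have made 32% of their change in bond order on average at the transition state. The blind forecast that the transition state would be early holds: the transition state is early.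

Charge is worth a glance as well. Partner A has given up 0.08 e of charge at the transition state, and partner B has taken up 0.08 e of charge at the transition state.

That leaves the energies, so we need to fix the terms. The level is M06-2X/def2-TZVP//B3LYP-D3(BJ)/def2-SVP in the gas phase, the energies are given in enthalpy and a barrier is counted from the complex of the two partners, unless something else is named. Over the whole step the calculation arrives at a -40.5 kcal/mol reaction energy between the minima at the two ends of the path, in enthalpy at M06-2X/def2-TZVP//B3LYP-D3(BJ)/def2-SVP in the gas phase. The path has a single stage. With the saddle point and the minima on both sides kept as optimised at B3LYP-D3(BJ)/def2-SVP, the barrier in enthalpy above the complex of the two partners in the gas phase comes to 12.1 kcal/mol at B3LYP-D3(BJ)/def2-SVP, 11.4 kcal/mol at B3LYP-D3(BJ)/6-31G(d), 13.1 kcal/mol at M06-2X/6-31G(d), 15.3 kcal/mol at ωB97M-V/def2-TZVP and 16.2 kcal/mol at M06-2X/def2-TZVP. The blind forecast of 15.5 kcal/mol for the barrier in enthalpy above the complex of the two partners at M06-2X/def2-TZVP//B3LYP-D3(BJ)/def2-SVP in the gas phase was 0.7 kcal/mol too low, which counts as a hit.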